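What exactly is "the barrier" of this step, when one saddle point can be quoted as several different numbers?

Start with the ring of five atoms in which the bonds change, and read it from the reaction as drawn: `C[C:9](C)=[S+:7][O-:1].COC[C:4]#[C:5]C>>COC[C:4]1=[C:5](C)[O:1][S:7][C:9]1(C)C`. O1, S7 and C9 come from `C[C:9](C)=[S+:7][O-:1]`, with a positive formal charge on S7 and a negative one on O1. C4 and C5 come from `C[C:5]#[C:4]COC`, where they share the triple bond; C4 carries the methoxymethyl group and C5 a methyl group. Two bonds form, C9-C4 and O1-C5. C9-S7 drops to a single bond, and C4-C5 is drawn double in the product. As drawn, from left to right, this step is a 1,3-dipolar cycloaddition of a sulfine (a thiocarbonyl oxide) to an alkyne.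

How high does the saddle point stand above the two starting molecules? And what becomes of that number when the level of theory or the medium is changed?

To begin with one number, fix the convention: what follows is electronic energy at ωB97M-V/def2-TZVP on geometries from B3LYP-D3(BJ)/def2-SVP in the gas phase, with each barrier counted from the separated molecules, wherever nothing else is named. The saddle point of this step carries a barrier of 23.4 kcal/mol in electronic energy above the separated molecules at ωB97M-V/def2-TZVP//B3LYP-D3(BJ)/def2-SVP in the gas phase. That is one correct number among several.

Now hold the structures fixed and vary the level of theory alone. One set of structures, the saddle point and the minima on both sides as optimised at B3LYP-D3(BJ)/def2-SVP, gives a barrier in electronic energy above the separated molecules in the gas phase of 13.9 kcal/mol at B3LYP-D3(BJ)/def2-SVP, 21.7 kcal/mol at B3LYP-D3(BJ)/def2-TZVP, 13.8 kcal/mol at PBE0-D3(BJ)/def2-SVP, 18.9 kcal/mol at ωB97X-D/def2-SVP and 23.4 kcal/mol at ωB97M-V/def2-TZVP.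

The comparison can also be made one level at a time, starting from the level that supplied the geometries. Going from B3LYP-D3(BJ)/def2-SVP to B3LYP-D3(BJ)/def2-TZVP//B3LYP-D3(BJ)/def2-SVP, in electronic energy in the gas phase, raises the barrier, counted from the separated molecules, by 7.8 kcal/mol. Another comparison starts from that same level. Going from B3LYP-D3(BJ)/def2-SVP to PBE0-D3(BJ)/def2-SVP//B3LYP-D3(BJ)/def2-SVP, in electronic energy in the gas phase, moves the barrier, counted from the separated molecules, by 0.1 kcal/mol: the two values count as about the same. A third one remains. Going from B3LYP-D3(BJ)/def2-SVP to ωB97X-D/def2-SVP//B3LYP-D3(BJ)/def2-SVP, in electronic energy in the gas phase, raises the barrier, counted from the separated molecules, by 5.0 kcal/mol.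

Last comes the medium. Two continuum models of one solvent open this comparison. Going from the gas phase to a conductor-like polarizable continuum model of acetonitrile at B3LYP-D3(BJ)/def2-SVP, in electronic energy, raises the barrier, counted from the separated molecules, by 3.1 kcal/mol. Going from the gas phase to the SMD (solvation model based on density) continuum model of acetonitrile at B3LYP-D3(BJ)/def2-SVP, in electronic energy, raises the barrier, counted from the separated molecules, by 3.3 kcal/mol. Two continuum models of a second solvent close it. Going from the gas phase to a conductor-like polarizable continuum model of toluene at B3LYP-D3(BJ)/def2-SVP, in electronic energy, raises the barrier, counted from the separated molecules, by 1.7 kcal/mol. Going from the gas phase to the SMD (solvation model based on density) continuum model of toluene at B3LYP-D3(BJ)/def2-SVP, in electronic energy, raises the barrier, counted from the separated molecules, by 2.5 kcal/mol.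

Where does the step lead? The drawn product is `COC[C:4]1=[C:5](C)[O:1][S:7][C:9]1(C)C`, a ring of five atoms in which O1 is bonded to S7 and C5, and C9 carries two methyl groups. The calculation assigns the path a -51.1 kcal/mol reaction energy in electronic energy between the minima at the two ends of the path at B3LYP-D3(BJ)/def2-SVP in the gas phase. The step closes with a -42.7 kcal/mol reaction energy in electronic energy between the minima at the two ends of the path at ωB97M-V/def2-TZVP//B3LYP-D3(BJ)/def2-SVP in the gas phase.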